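A: Here is the step as drawn: `c1cc(C(=O)NNC(c2[c:2]c(OC[CH:9]=[CH2:6])ccc2O)=O)ccn1>>c1c(ccnc1)C(NNC(c1c(O)ccc2OC[C@H:9]([CH2:6])[c:2]21)=O)=O`. C9-C2 forms, and no bond breaks. C6-C9 drops to a single bond.

B: What sits on those atoms?

A: C2 is the radical carbon of the benzene ring, flanked by the ring carbon bearing the ether oxygen and the ring carbon bearing the carbonyl group of the side chain. C9 is the inner alkene carbon, with one hydrogen and a methylene group joined to that ether oxygen. C6 is the methylene end of the allyl group.

B: So the tether from C2 to C9 runs through a ring carbon, the oxygen and that methylene group. What do you call the step?

A: As drawn, the step is a five-membered ring closure by an aryl radical onto an allyl group.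

B: In the product, which atom carries the unpaired electron?

A: As drawn, C6, a methylene end on C9.

B: At the transition state, how far apart are C9 and C2, and what does C6-C9 look like?

A: The optimised structure shows C9-C2 at 2.26 Å at the saddle and C6-C9 measuring 1.35 Å at the saddle.

B: Against what?

A: The reactant shows C6-C9 of length 1.33 Å at the path's reactant end. The product shows C9-C2 measuring 1.53 Å at the path's product end and C6-C9 measuring 1.49 Å at the path's product end.

B: Then the energies. How high does the barrier lie?

A: For every energy here, barriers count from the minimum at the start of the path, as gas-phase electronic energy. The source of the energies and structures is OrbMol v2, which is a neural network potential. This step has a 2.1 kcal/mol barrier. One initial conformer lies behind the barrier.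

B: And the product?

A: The step comes out with a reaction energy of -28.6 kcal/mol between the path's two minima. The potential imitates ωB97M-V with def2-TZVPD.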